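The bonds that change in `C[C:7]1(C)[C:4](=O)[CH:6]=[C:2]1c1ccccc1>>C[C:7](C)=[C:2](c1ccccc1)[CH:6]=[C:4]=O` are C4-C7, C4-C6, C2-C7 and C6-C2. C4-C7 breaks, C4-C6 rises to a double bond, C2-C7 rises to a double bond and C6-C2 drops to a single bond. The four-membered ring on the left, built from C2, C6, C4 and C7, is open on the right, where C7 carries its two methyl groups at one end of a carbon-carbon double bond and C4 stands between C6 and the oxygen atom. The step drawn here, read from left to right, is an electrocyclic ring opening of a cyclobutenone to a vinylketene. The saddle point and the minima on both sides were optimised at B3LYP-D3(BJ)/def2-SVP, and every other level in this paragraph is a single point on those structures. Three questions stand open. How high is the saddle point above the reactant? What energy separates the two sides? How much do these numbers differ from one level to another?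

What follows is electronic energy at B3LYP-D3(BJ)/def2-SVP in the gas phase wherever nothing else is named, with each barrier counted from the reactant at its lowest located minimum. The ring opening has a 28.0 kcal/mol barrier in electronic energy above the reactant at its lowest located minimum at B3LYP-D3(BJ)/def2-SVP in the gas phase. Between its two sides stands a 2.9 kcal/mol reaction energy in electronic energy between the separate, relaxed molecules of the two sides at B3LYP-D3(BJ)/def2-SVP in the gas phase.

The functional of the optimisation, with its second basis set, gives the step a 26.8 kcal/mol barrier in electronic energy above the reactant at its lowest located minimum at B3LYP-D3(BJ)/def2-TZVP//B3LYP-D3(BJ)/def2-SVP in the gas phase. For the two sides, the same single point yields a 0.7 kcal/mol reaction energy in electronic energy between the separate, relaxed molecules of the two sides at B3LYP-D3(BJ)/def2-TZVP//B3LYP-D3(BJ)/def2-SVP in the gas phase. Set against B3LYP-D3(BJ)/def2-SVP, B3LYP-D3(BJ)/def2-TZVP//B3LYP-D3(BJ)/def2-SVP lowers the barrier, counted from the reactant at its lowest located minimum, by 1.2 kcal/mol, both in electronic energy in the gas phase.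

A second functional enters with a 30.5 kcal/mol barrier in electronic energy above the reactant at its lowest located minimum at PBE0-D3(BJ)/def2-SVP//B3LYP-D3(BJ)/def2-SVP in the gas phase, and the two sides then stand at a 7.0 kcal/mol reaction energy in electronic energy between the separate, relaxed molecules of the two sides at PBE0-D3(BJ)/def2-SVP//B3LYP-D3(BJ)/def2-SVP in the gas phase. Set against B3LYP-D3(BJ)/def2-SVP, PBE0-D3(BJ)/def2-SVP//B3LYP-D3(BJ)/def2-SVP raises the barrier, counted from the reactant at its lowest located minimum, by 2.5 kcal/mol, both in electronic energy in the gas phase. Its second basis set assigns the step a 29.2 kcal/mol barrier in electronic energy above the reactant at its lowest located minimum at PBE0-D3(BJ)/def2-TZVP//B3LYP-D3(BJ)/def2-SVP in the gas phase, along with a 5.0 kcal/mol reaction energy in electronic energy between the separate, relaxed molecules of the two sides at PBE0-D3(BJ)/def2-TZVP//B3LYP-D3(BJ)/def2-SVP in the gas phase. Set against B3LYP-D3(BJ)/def2-SVP, PBE0-D3(BJ)/def2-TZVP//B3LYP-D3(BJ)/def2-SVP raises the barrier, counted from the reactant at its lowest located minimum, by 1.2 kcal/mol, both in electronic energy in the gas phase.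

A level that differs in both functional and basis set comes next, with a 31.1 kcal/mol barrier in electronic energy above the reactant at its lowest located minimum at M06-2X/6-31G(d)//B3LYP-D3(BJ)/def2-SVP in the gas phase and a 4.1 kcal/mol reaction energy in electronic energy between the separate, relaxed molecules of the two sides at M06-2X/6-31G(d)//B3LYP-D3(BJ)/def2-SVP in the gas phase. Set against B3LYP-D3(BJ)/def2-SVP, M06-2X/6-31G(d)//B3LYP-D3(BJ)/def2-SVP raises the barrier, counted from the reactant at its lowest located minimum, by 3.1 kcal/mol, both in electronic energy in the gas phase. The remaining single point returns a 33.4 kcal/mol barrier in electronic energy above the reactant at its lowest located minimum at ωB97X-D/def2-SVP//B3LYP-D3(BJ)/def2-SVP in the gas phase, and for the two sides a 7.0 kcal/mol reaction energy in electronic energy between the separate, relaxed molecules of the two sides at ωB97X-D/def2-SVP//B3LYP-D3(BJ)/def2-SVP in the gas phase. Set against B3LYP-D3(BJ)/def2-SVP, ωB97X-D/def2-SVP//B3LYP-D3(BJ)/def2-SVP raises the barrier, counted from the reactant at its lowest located minimum, by 5.4 kcal/mol, both in electronic energy in the gas phase.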